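Which bonds have to be made and broken in `C/[N:1]=[C:3](\C)[CH-:5][N+:2]#[C:4]c1cccc(F)c1>>C[n:1]1[c:3](C)[cH:5][n:2][c:4]1-c1cccc(F)c1`? You make one, C4-N1, and every pair of atoms bonded on the left is still bonded on the right. The step drawn here, read from left to right, is a ring closure of a C-imidoyl nitrile ylide to an imidazole.

What do you have on the left? You have an open chain that runs through N1, C3, C5, N2 and C4. N1 carries a methyl group and is double-bonded to C3, which carries a methyl group of its own. C3 is bonded to C5, a carbon with one hydrogen and a formal negative charge. C5 is bonded to N2, which has a formal positive charge and a triple bond to C4. C4 carries a phenyl ring with a fluorine meta to the point of attachment.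

And on the right? You have an imidazole, a five-membered ring of three carbons and two nitrogens, with no formal charges. Where does the new bond go? C4-N1 joins the two ends of the chain and closes the ring. Draw that ring with localised bonds: C3-N1 drops to a single bond and C5-C3 rises to a double bond. C4-N2, a triple bond on the left, is a ring bond on the right.

All energies are electronic energies in the gas phase; reaction energies are differences between the reactant and the product, each at its lowest located minimum; the geometries come from B3LYP-D3(BJ)/def2-SVP and stay the same at both levels. At M06-2X/def2-TZVP this step's reaction energy is -66.1 kcal/mol; at ωB97M-V/def2-TZVP it is -67.4 kcal/mol; the shift is -1.3 kcal/mol. Among the 43 steps counted for this class, the median shift is -1.8 kcal/mol and eight of ten fall between -2.5 kcal/mol and -1.3 kcal/mol; among those counted, this step lies at the upper end of that span. On a further step of the class, the reaction energy at ωB97M-V/def2-TZVP is estimated as the one at M06-2X/def2-TZVP less 1.8 kcal/mol, give or take 0.7 kcal/mol, as far as that span reaches from the median; that margin is on the change of level alone. On this step: -66.1 kcal/mol less 1.8 kcal/mol gives -67.9 kcal/mol, where ωB97M-V/def2-TZVP gives -67.4 kcal/mol; the two values lie 0.5 kcal/mol apart, inside the margin.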